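`[OH+]=C([CH:6]=[CH2:7])/[C:3](C(F)(F)F)=[CH:8]/C(F)(F)F`

A trifluoromethyl group sits on C3 and another on C8, and the carbon that links C3 to C6 carries a protonated carbonyl: `[OH+]=C([CH:6]=[CH2:7])/[C:3](C(F)(F)F)=[CH:8]/C(F)(F)F>>OC1=[C:3](C(F)(F)F)[C@@H:8](C(F)(F)F)[CH2:7][CH+:6]1`. As drawn, from left to right, this step is a Nazarov cyclisation. The reactant is a divinyl ketone with a proton on its oxygen, and the positive charge is drawn on that oxygen. The central carbon holds two alkenyl arms. One arm is a plain vinyl group: C6 is bonded to the central carbon and bears one hydrogen, and C7 is a methylene end with two hydrogens. The other arm is substituted at both of its carbons. C3 is bonded to the central carbon and bears a trifluoromethyl group and no hydrogen, while C8 bears one hydrogen and the other trifluoromethyl group. As drawn, the trifluoromethyl group on C8 stands trans to the central carbon across this double bond. C7 and C8, the end carbons of the two arms, are the atoms that become joined. The new bond C7-C8 forms. C7-C6 drops to a single bond, and C3-C8 drops to a single bond. The product is a five-membered carbon ring, closed by that new bond. The ring holds an enol: the central carbon now bears a hydroxyl group and a double bond to C3, which keeps its trifluoromethyl group. C8 is a new stereocentre, C7 is a ring methylene, and C6, with its one hydrogen, bears the formal positive charge. In this class one molecule passes through the saddle point; level, geometries and harmonic frequencies: B3LYP-D3(BJ)/def2-SVP, gas phase; both barriers count from the reactant at its lowest located minimum. Vibrations keep half a quantum each even at absolute zero: the zero-point energy; its change on the way to the saddle point goes into the barrier. 16.6 kcal/mol in electronic energy, 15.9 kcal/mol with zero-point energy: a correction of -0.7 kcal/mol. 133 reactions of the class are counted: their median correction is -0.8 kcal/mol, and four of five run from -1.0 kcal/mol to -0.5 kcal/mol. Taking 0.8 kcal/mol off the electronic barrier of each of these reactions gave the one with zero-point energy to within 0.3 kcal/mol in at least four cases in five: the margin to keep. Here: 16.6 kcal/mol less 0.8 kcal/mol leaves 15.8 kcal/mol, against 15.9 kcal/mol computed: 0.1 kcal/mol apart, inside the margin.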